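Student: What happens to the bonds when this azide meets this alkene, and how high is the barrier?

Tutor: Good question; let us take it slowly and start at the reactant end of the path, with the two partners as drawn. The whole step reads `C[N:8]=[N+:5]=[N-:1].CCOC(=O)[CH:7]=[C:9](C)C>>CCOC(=O)[C@H:7]1[N:1]=[N:5][N:8](C)[C:9]1(C)C`. The step drawn here, read from left to right, is a 1,3-dipolar cycloaddition of an azide to an alkene.

The azide is `C[N:8]=[N+:5]=[N-:1]`. Its three nitrogens form a chain: N8 carries the methyl group and is doubly bonded to N5, which bears the formal plus charge, and N5 is doubly bonded to N1, which bears the formal minus charge. The alkene is `CCOC(=O)[CH:7]=[C:9](C)C`. Its double bond is C9-C7: C7 carries the ester group and one hydrogen, and C9 carries two methyl groups.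

Now turn to the drawn product, `CCOC(=O)[C@H:7]1[N:1]=[N:5][N:8](C)[C:9]1(C)C`. Two new bonds appear, N8-C9 and N1-C7, and each joins an end of the nitrogen chain to one carbon of the alkene. These bonds close a ring of five atoms: C7, N1, N5, N8 and C9. C9-C7 drops to a single bond. N8-N5 drops to a single bond. N5-N1 is drawn double on both sides, and the formal charges are gone.

Two conventions hold from here on. The level is B3LYP-D3(BJ)/def2-SVP in the gas phase, the energies are given in electronic energy and a barrier is counted from the complex of the two partners, unless something else is named. For the bonds, bond orders are Wiberg bond orders in the IAO basis.

Let us watch the atom pairs N8 and C9, and N1 and C7, as we walk along the path. 24% into the stretch of the path in which the bonds change, the electronic energy at B3LYP-D3(BJ)/def2-SVP in the gas phase stands at 17.9 kcal/mol above the complex of the two partners; N8-C9 is 2.28 Å long (bond order 0.16), N1-C7 is 2.42 Å long (0.13).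

Where does the transition state lie? The transition state is reached at 43% of the stretch of the path in which the bonds change. How far have the bond changes come there? Judged by how far the bond changes have come at the transition state, 36% on average (under 40% early, over 60% late), the transition state is early; the per cent of the stretch says where it lies on the way, which is another measure. How high is the barrier? The calculation gives a 21.2 kcal/mol barrier in electronic energy above the complex of the two partners at B3LYP-D3(BJ)/def2-SVP in the gas phase. Beside it stands a 24.5 kcal/mol barrier in electronic energy above the complex of the two partners at ωB97M-V/def2-TZVP//B3LYP-D3(BJ)/def2-SVP in the gas phase. Along the path the bonds change in one stage.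

Beyond the transition state, look again at N8-C9 and N1-C7. 77% into the stretch of the path in which the bonds change, the electronic energy at B3LYP-D3(BJ)/def2-SVP in the gas phase stands at 7.7 kcal/mol above the complex of the two partners; N8-C9 is 1.73 Å long (bond order 0.75), N1-C7 is 1.85 Å long (0.73). The path goes on beyond the point at 77% of that stretch: the energy there is still 21.2 kcal/mol above the minimum at the product end of the path. The step has a reaction energy that comes to -13.5 kcal/mol in electronic energy between the minima at the two ends of the path at B3LYP-D3(BJ)/def2-SVP in the gas phase.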